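In the reaction `C1COC([C:4]2=[CH:8][CH2:1]C[CH2:7]2)O1>>C1COC([C:4]2=[CH:7]C[CH:1]=[CH:8]2)O1.[H][H]`, a dioxolane ring sits on C4 through its acetal carbon, the carbon that carries both ring oxygens and one hydrogen. As drawn, from left to right, this step is a loss of dihydrogen from a five-membered ring (a 1,4-elimination across the ring). The reactant is a cyclopentene with that acetal as its one substituent. Its five-membered carbon ring runs from C4 to C8, on to C1, through an unlabelled methylene to C7, and back to C4. C4 and C8 carry the ring's double bond; C4 bears the acetal carbon and no hydrogen, and C8 bears one hydrogen. C1 is a methylene next to C8, and one of its two hydrogens is H1. C7 is a methylene next to C4, and one of its two hydrogens is H7. The unlabelled methylene lies between C1 and C7, and these two atoms, which give up the hydrogens, flank the alkene. Neither oxygen stands on a reacting atom: both lie one carbon away from C4. Two bonds break, C1-H1 and H7-C7, and one forms, H7-H1, which leaves as dihydrogen. Within the ring, C7-C4 rises to a double bond, C8-C1 rises to a double bond, and C4-C8 drops to a single bond. The ring product is a cyclopentadiene with the acetal on C4, and C7 and C1 now each bear one hydrogen. Gas phase, electronic energies, barriers from the reactant at its lowest located minimum; the geometries come from B3LYP-D3(BJ)/def2-SVP. -2.0 kcal/mol: by so much this step's barrier moves from B3LYP/def2-SVP, 63.4 kcal/mol, to B3LYP-D3(BJ)/def2-SVP, 61.4 kcal/mol. Its class, 149 steps computed alike, has a median of -1.5 kcal/mol for that change, with eight of ten from -2.1 kcal/mol to -0.9 kcal/mol: this step lies inside that span. Add the class's median to a barrier at B3LYP/def2-SVP: in eight of ten or more of these steps the sum lay within 0.6 kcal/mol of the barrier at B3LYP-D3(BJ)/def2-SVP; on a next step of the class allow for as much. On this step itself 63.4 kcal/mol with the median added gives 61.9 kcal/mol, 0.5 kcal/mol from the 61.4 kcal/mol at B3LYP-D3(BJ)/def2-SVP: within that allowance.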